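Notes to self on a fragmentation step, `C[CH:9]([O:5][NH2:3])[C:1](N)=O>>[H]/[N:3]=[O+:5]/[CH-:9]C.N[CH:1]=O`. Start with what the drawing of `C[CH:9]([O:5][NH2:3])[C:1](N)=O` shows. C9 is the carbon in the middle: it carries a methyl group, its own hydrogen, the oxygen O5 and the amide carbon C1. O5 is bonded on to N3, which is a terminal amino nitrogen, and H3 is one of the hydrogens on it. C1 bears the carbonyl oxygen and the amide nitrogen.

To get to the products, C9-C1 breaks, N3-H3 breaks and C1-H3 forms. That sends C1 off with H3 as `N[CH:1]=O`, and what remains is `[H]/[N:3]=[O+:5]/[CH-:9]C`, drawn with a positive formal charge on O5 and a negative one on C9. At the saddle point the reacting atoms form a ring of five atoms: C1, C9, O5, N3 and H3.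

All geometries, the saddle point and the minima on both sides, were optimised at B3LYP-D3(BJ)/def2-SVP; the other levels are single points on those geometries. The questions for these notes: how high is the barrier, and how does the number move when the level changes?

Convention for the energies: barriers are counted from the minimum at the reactant end of the path; unless something else is named they are given in electronic energy, in the gas phase, at B3LYP-D3(BJ)/def2-SVP.

Shifts come before the barriers, starting with the level closest in name to the geometry's own. According to the calculation, in electronic energy in the gas phase, the change from B3LYP-D3(BJ)/def2-SVP to B3LYP/def2-SVP//B3LYP-D3(BJ)/def2-SVP moves the barrier, counted from the minimum at the reactant end of the path, by 0.5 kcal/mol, which counts as about the same. Next level in the row: in electronic energy in the gas phase, the change from B3LYP-D3(BJ)/def2-SVP to M06-2X/def2-TZVP//B3LYP-D3(BJ)/def2-SVP raises the barrier, counted from the minimum at the reactant end of the path, by 8.6 kcal/mol. For the remaining level, in electronic energy in the gas phase, the change from B3LYP-D3(BJ)/def2-SVP to ωB97M-V/def2-TZVP//B3LYP-D3(BJ)/def2-SVP raises the barrier, counted from the minimum at the reactant end of the path, by 7.7 kcal/mol.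

Now the barriers themselves, same order. The calculation gives a barrier in electronic energy above the minimum at the reactant end of the path at B3LYP-D3(BJ)/def2-SVP in the gas phase that comes to 68.4 kcal/mol. Next it gives a barrier in electronic energy above the minimum at the reactant end of the path at B3LYP/def2-SVP//B3LYP-D3(BJ)/def2-SVP in the gas phase that comes to 68.9 kcal/mol. Then comes a barrier in electronic energy above the minimum at the reactant end of the path at M06-2X/def2-TZVP//B3LYP-D3(BJ)/def2-SVP in the gas phase that comes to 77.0 kcal/mol. The remaining value from the calculation is a barrier in electronic energy above the minimum at the reactant end of the path at ωB97M-V/def2-TZVP//B3LYP-D3(BJ)/def2-SVP in the gas phase that comes to 76.1 kcal/mol.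

What does the step cost between its two end minima? The calculation gives a 44.9 kcal/mol reaction energy in electronic energy between the minima at the two ends of the path at B3LYP-D3(BJ)/def2-SVP in the gas phase. Beside it stands a 43.2 kcal/mol reaction energy in electronic energy between the minima at the two ends of the path at B3LYP/def2-SVP//B3LYP-D3(BJ)/def2-SVP in the gas phase. Then the calculation gives a 52.5 kcal/mol reaction energy in electronic energy between the minima at the two ends of the path at M06-2X/def2-TZVP//B3LYP-D3(BJ)/def2-SVP in the gas phase. The row closes with a 51.9 kcal/mol reaction energy in electronic energy between the minima at the two ends of the path at ωB97M-V/def2-TZVP//B3LYP-D3(BJ)/def2-SVP in the gas phase.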